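Which groups stand next to the atoms that have to react? That much can be read from the drawing, and it is the only thing that can be trusted at the outset. In `CC(C)/[CH:8]=[S+:6]/[O-:9]` an isopropyl group sits on C8, and C8 also bears one hydrogen. C8 is double-bonded to S6, S6 carries a formal positive charge, and the O9 attached to it carries a formal negative one. In `C1CC1[C:1]#[CH:2]` a cyclopropyl ring sits on C1, C2 bears only hydrogen, and a triple bond joins the two.

What must happen is equally plain, up to one choice: which end of the triple bond meets which end of the other molecule? On the substituted carbon at carbon path, C8-C1 and O9-C2 form, and the product is `CC(C)[C@H:8]1[S:6][O:9][CH:2]=[C:1]1C1CC1`. On the substituted carbon at oxygen path, C8-C2 and O9-C1 form, and the product is `CC(C)[C@H:8]1[CH:2]=[C:1](C2CC2)[O:9][S:6]1`. On either path C8-S6 drops to a single bond, and C1-C2 drops from a triple to a double bond. At the transition state of either path the reacting atoms form a ring of five atoms. The drawing fixes these connections and says nothing on energy.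

What could be anticipated from the structures alone? The forecaster reasoned that C8 would be the more nucleophilic end and O9 the electrophilic one, which is probably mistaken, as in a sulfine like this the oxygen is usually the nucleophilic end. The forecaster argued that the cyclopropyl group would polarise the triple bond and put the larger orbital lobes on C2. The forecaster expected that C8 would reach for C2 and that O9 would close onto C1. The forecaster thought that pairing C8 with C1 would bring the isopropyl and cyclopropyl groups together, and that pairing C8 with C2 would keep them apart. The forecaster judged that the substituted carbon at oxygen path would have the lower barrier, and it guessed a size for the gap.

Energies are given in electronic energy at ωB97M-V/def2-TZVP//B3LYP-D3(BJ)/def2-SVP in the gas phase, unless something else is named, and a barrier is counted from the separated molecules. The blind forecast that the substituted carbon at oxygen path would have the lower barrier holds: the barrier in electronic energy above the separated molecules at ωB97M-V/def2-TZVP//B3LYP-D3(BJ)/def2-SVP in the gas phase on the substituted carbon at carbon path, 23.4 kcal/mol, is higher than that on the substituted carbon at oxygen path, 20.6 kcal/mol. As for the size of the gap, the blind forecast of 3.0 kcal/mol for the gap by which the substituted carbon at oxygen path would lie below the other, both barriers taken in electronic energy above the separated molecules at ωB97M-V/def2-TZVP//B3LYP-D3(BJ)/def2-SVP in the gas phase, came out 0.2 kcal/mol too large, which counts as a hit.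

A sceptic wants that gap stated plainly, apart from any forecast. For the two transition states in the calculation, the barrier in electronic energy above the separated molecules at ωB97M-V/def2-TZVP//B3LYP-D3(BJ)/def2-SVP in the gas phase of the substituted carbon at oxygen path lies 2.8 kcal/mol below that of the substituted carbon at carbon path. The substituted carbon at oxygen path is favoured over the substituted carbon at carbon path, of the paths computed.

Two barrier heights still say nothing about what the atoms are doing at the top. How far apart are the reacting atoms there? One saddle point shows C8-C1 at 2.26 Å and O9-C2 at 2.10 Å at the transition state of the substituted carbon at carbon path. The rival saddle point shows C8-C2 at 2.11 Å and O9-C1 at 2.37 Å at the transition state of the substituted carbon at oxygen path.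

Distances alone leave open how much bonding has actually developed, and that needs a measure of its own. The bond orders are of Wiberg's kind, in the IAO basis, at B3LYP-D3(BJ)/def2-SVP. On the first fork, C8-C1 has made 33% of its change in bond order at the transition state of the substituted carbon at carbon path, and O9-C2 has made 29% of its change in bond order. Put as a comparison of the two bonds, at the transition state of the substituted carbon at carbon path, C8-C1 and O9-C2 are about equally far along. On the second fork, C8-C2 has made 39% of its change in bond order at the transition state of the substituted carbon at oxygen path, and O9-C1 has made 20% of its change in bond order. C8-C2 is further along than O9-C1 at the transition state of the substituted carbon at oxygen path. And where does each saddle point stand along its path? The transition state is early in both paths.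

That leaves the two rings once they are formed. What does each product come to, measured against the separate starting molecules? The reaction energy in electronic energy between the separate, relaxed molecules of the two sides at ωB97M-V/def2-TZVP//B3LYP-D3(BJ)/def2-SVP in the gas phase on the substituted carbon at oxygen path, -54.3 kcal/mol, is lower than that on the substituted carbon at carbon path, -51.8 kcal/mol.

One check remains for anyone wary of a single method. How do the barriers look with the method that supplied the geometries? The barrier in electronic energy above the separated molecules at B3LYP-D3(BJ)/def2-SVP in the gas phase on the substituted carbon at oxygen path, 10.4 kcal/mol, is lower than that on the substituted carbon at carbon path, 12.7 kcal/mol.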